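Which bonds have to be made, and which have to give way? You read them off the labels in this reaction: `CC(=O)[C:1]([C:10](C)=[O:2])=[C:6]=[O:5].C[C:7]#[C:3]C>>CC(=O)[c:1]1[c:10](C)[o:2][c:7](C)[c:3](C)[c:6]1=[O:5]`. As drawn, from left to right, this step is a [4+2] cycloaddition of an alpha-oxoketene with an alkyne to a 4H-pyran-4-one.

Take the two molecules in turn. What is the alpha-oxoketene `CC(=O)[C:1](=[C:6]=[O:5])[C:10](C)=[O:2]` made of? Its central carbon, C1, is joined by a double bond to C6, and C6 in turn carries O5 by a double bond: that is the ketene unit. C1 also bears two acetyl groups. In one of them the carbonyl carbon is C10, with a methyl group and the oxygen O2 on it; the other carries no labels. In the alkyne `C[C:7]#[C:3]C`, C7 and C3 share the triple bond, and each of them bears a methyl group.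

Now the changes. What has to be made? Two bonds form: O2-C7 joins the carbonyl oxygen to one alkyne carbon, and C6-C3 joins the ketene carbon to the other alkyne carbon. What has to give way? You will find no bond that breaks outright in the drawing; the rest are changes of order. O2-C10 drops to a single bond, and C1-C6 drops to a single bond as well. C10-C1 rises to a double bond. C7-C3, a triple bond in the alkyne, is a double bond in the product.

What is new in the product? A six-membered ring runs through O2, C7, C3, C6, C1 and C10. The ring carbonyl stands at C6, the unlabelled acetyl group stands on C1, and methyl groups stand on C10, C7 and C3.

In this class two molecules meet at the saddle point; level, geometries and harmonic frequencies: B3LYP-D3(BJ)/def2-SVP, gas phase; both barriers count from the separated molecules. The energy that vibrations keep at absolute zero, the zero-point energy, differs between starting point and saddle point: that difference is added. This reaction's barrier: 12.5 kcal/mol in electronic energy, 14.0 kcal/mol with zero-point energy; the correction is +1.5 kcal/mol. 239 reactions of the class are counted: their median correction is +1.0 kcal/mol, and four of five run from +0.7 kcal/mol to +1.3 kcal/mol. What to try on a further reaction of the class: add 1.0 kcal/mol, allow a margin of 0.3 kcal/mol; at least four cases in five stayed inside that. Here: 12.5 kcal/mol plus 1.0 kcal/mol makes 13.5 kcal/mol, against 14.0 kcal/mol computed: 0.5 kcal/mol apart, outside the margin.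

How often such an estimate holds was counted on some computed cases of the class; for further cases it may hold less often.

On the same geometries the more reliable ωB97M-V/def2-TZVP gives this step an electronic barrier of 19.7 kcal/mol.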